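How high is the barrier of this step, and how far does it differ from one surrounding to another?

Good question; let us read the drawings before any energy. Start with the groups on the atoms that react. In `C/[N:3]=[N+:4](\C)[N-:5]C` three nitrogens stand in a row, N3, N4 and N5, and each of them carries one methyl group. N3 is joined to N4 by a double bond and N4 to N5 by a single bond; N4 bears a formal positive charge and N5 a formal negative one. The partner is `CC[C:8]#[CH:7]`, a terminal alkyne. C7 carries the hydrogen, C8 carries the ethyl group, and a triple bond joins them. The product is drawn as `CC[C:8]1=[CH:7][N:3](C)[N:4](C)[N:5]1C`.

Now go through the two sides atom by atom. N3 has a new neighbour, C7, and N5 has a new neighbour, C8, so two bonds form: N3-C7 and N5-C8. These links close a ring of five atoms in the product, running from C7 through N3, N4, N5 and C8 back to C7. Then look at the bonds that were there already. N3-N4 drops to a single bond, and C7-C8 drops to a double bond. N4-N5 is drawn as a single bond on both sides. The formal charges are absent from the product as drawn, and the three methyl groups stay on their nitrogens. The ethyl group now stands on the ring carbon bonded to N5, and the hydrogen on the ring carbon bonded to N3.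

At the saddle point of this step the reacting atoms form a ring of five atoms. That is the structure your question is about, so let us turn to its height.

Energies are electronic, at B3LYP-D3(BJ)/def2-SVP; the barrier is counted from the complex of the two partners; each number in a solvent rests on single points at the gas-phase geometries and is set against the gas phase; 0.5 kcal/mol or less counts as about the same.

For the joining of N3 to C7 and N5 to C8, the calculation finds a barrier of 17.8 kcal/mol in the gas phase.

The conductor-like model raises the barrier by 0.3 kcal/mol in acetonitrile and raises it by 0.1 kcal/mol in toluene: both count as about the same as in the gas phase.

SMD lowers the barrier by 0.2 kcal/mol in acetonitrile and lowers it by 0.3 kcal/mol in toluene: both count as about the same as in the gas phase.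

The conductor-like model and SMD lie within 0.5 kcal/mol of each other in the barrier, for each solvent.

Charges are IAO charges.

The labelled atoms are the nitrogens N3, N4 and N5 and the alkyne carbons C7 and C8; at them N3-C7 and N5-C8 form, N3-N4 drops to a single bond and C7-C8 drops to a double bond.

The labelled atoms bear 0.25 e less charge, whatever its sign, at the transition state than at the reactant end of the path.

In every 100 steps computed alike whose labelled atoms bear over 0.10 e less charge, signs aside, at the transition state, acetonitrile in the conductor-like model lowers the barrier in 31, raises it in 34 and leaves it about the same in 35: this step belongs to the 35 with about the same barrier; in SMD acetonitrile leaves this step's barrier about the same.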